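`COC(=O)C[C:2]1([C:8](=O)[N:6]=[N+:9]=[N-:5])CCC1`

You have a ring carbon, C2, carrying a methylene with a methyl ester on it and an acyl azide group beside it, so read the drawing with me: `COC(=O)C[C:2]1([C:8](=O)[N:6]=[N+:9]=[N-:5])CCC1>>COC(=O)C[C:2]1([N:6]=[C:8]=O)CCC1.[N:9]#[N:5]`. The step drawn here, read from left to right, is a Curtius rearrangement.

What is the molecule on the left? It is a cyclobutane, and C2 is one of its four ring carbons. The methylene on C2 leads to the ester group. The other substituent on C2 is C8, which has a doubly bonded oxygen and a single bond to a chain of three nitrogens. How is that chain drawn? N6 is doubly bonded to N9, and N9, with a formal positive charge, is doubly bonded to N5, with a formal negative charge.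

And on the right? You find two molecules. One is an isocyanate, in which C2 carries N6, N6 is doubly bonded to C8, and C8 is doubly bonded to its oxygen. The other is dinitrogen, made of N9 and N5 joined by a triple bond, with no formal charges.

Which bonds are new? C2-N6 forms. Which are gone? C2-C8 breaks, and N6-N9 breaks. C8-N6 rises to a double bond.

Electronic energies in the gas phase are used throughout; reaction energies are differences between the separate, relaxed molecules of the two sides; the two levels differ in how the energy is computed, not in the structures: the geometries are those of B3LYP-D3(BJ)/def2-SVP. For this step the calculation gives a reaction energy of -45.7 kcal/mol at B3LYP-D3(BJ)/def2-SVP and of -54.3 kcal/mol at ωB97M-V/def2-TZVP: a shift of -8.6 kcal/mol. In this class, with 224 steps counted, the shift has a median of -9.1 kcal/mol, eight of ten from -9.6 kcal/mol to -8.6 kcal/mol; this step, one of those counted, lies at the upper end of that span. For a further step in this class, the class's rule gives that step's reaction energy at ωB97M-V/def2-TZVP as the one at B3LYP-D3(BJ)/def2-SVP less 9.1 kcal/mol, usually to within 0.5 kcal/mol, as far as that span reaches from the median; that margin is on the change of level alone. Worked on this step, -45.7 kcal/mol less 9.1 kcal/mol makes -54.8 kcal/mol; the calculation at ωB97M-V/def2-TZVP has -54.3 kcal/mol, 0.5 kcal/mol away, inside the margin.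

How often such an estimate holds was counted on some computed cases of the class; for further cases it may hold less often.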